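The 1,3-dioxolan-2-yl member: `FC(F)(F)[C:4]1=[C:5](C(F)(F)F)[C@:8]2(C3OCCO3)O[C@H:2]1[CH:1]=[CH:3]2>>FC(F)(F)[C:4]#[C:5]C(F)(F)F.C1COC([c:8]2o[cH:2][cH:1][cH:3]2)O1`

The hydrogen member: `FC(F)(F)[C:4]1=[C:5](C(F)(F)F)[C@@H:8]2O[C@H:2]1[CH:1]=[CH:3]2>>FC(F)(F)[C:4]#[C:5]C(F)(F)F.o1[cH:8][cH:3][cH:1][cH:2]1`

Read from left to right, both reactions drawn here are of one class: each is a retro-Diels-Alder loss of an alkyne from a 7-oxanorbornadiene to a furan.

The single change between the two structures is the group on C8. In the 1,3-dioxolan-2-yl member, C8 carries a five-membered ring with two oxygens, attached through the carbon that lies between those oxygens; in the hydrogen member, C8 carries a plain hydrogen. Each starting material is a bicycle: a six-membered carbon ring of C8, C3, C1, C2, C4 and C5, bridged across C8 and C2 by one oxygen. C1 and C3 are joined by a double bond, and so are C4 and C5, each of which bears a trifluoromethyl group. In both reactions two bonds break, C8-C5 and C2-C4, and no bond forms between atoms that were apart. C4-C5 becomes a triple bond. In the remaining ring, C8-C3 and C1-C2 rise to double bonds and C3-C1 drops to a single bond. The oxygen bridge stays in place and becomes the ring oxygen of a furan. The changed group stands directly on a reacting atom: C8 loses its bond to C5 and keeps the group. Both reactions give the same alkyne, with a trifluoromethyl group on each end, plus a furan. For the 1,3-dioxolan-2-yl member that furan keeps the five-membered ring on C8, next to the oxygen; for the hydrogen member it is furan itself.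

No lower barrier is named where the two lie within 1.0 kcal/mol; the energies at both levels rest on the geometries optimised at B3LYP-D3(BJ)/def2-SVP; the numbers compared are electronic energies in the gas phase; a barrier means, for both members, the height above the reactant at its lowest located minimum.

At B3LYP/def2-SVP the barrier is 33.4 kcal/mol for the 1,3-dioxolan-2-yl member and 32.1 kcal/mol for the hydrogen member; the hydrogen member's is the lower by 1.3 kcal/mol.

At B3LYP-D3(BJ)/def2-SVP one finds a barrier of 34.3 kcal/mol for the 1,3-dioxolan-2-yl member and of 32.3 kcal/mol for the hydrogen member, a gap of 2.0 kcal/mol with the hydrogen member as the lower.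

Going from B3LYP/def2-SVP to B3LYP-D3(BJ)/def2-SVP, the barrier of the 1,3-dioxolan-2-yl member moves by +0.9 kcal/mol, that of the hydrogen member by +0.2 kcal/mol; the gap between the two, counted as the hydrogen member's barrier less the 1,3-dioxolan-2-yl member's, changes from -1.3 kcal/mol to -2.0 kcal/mol, by 0.7 kcal/mol.

Over 202 counted pairs, made of 157 reactions of this class, the sizes of the moves have these medians: 0.4 kcal/mol for a barrier, 0.2 kcal/mol for a gap; for eight of ten gaps the move is 0.4 kcal/mol or less; of the 92 pairs whose gap is called at B3LYP/def2-SVP, the order is kept at B3LYP-D3(BJ)/def2-SVP by 88, turned round by none and too close to call for 4; this pair is among those counted.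

Turning to a further pair of the class, what the gap is at B3LYP/def2-SVP serves as the estimate at B3LYP-D3(BJ)/def2-SVP, and 0.4 kcal/mol is what eight of ten keep within; a single barrier is another matter: its median move, 0.4 kcal/mol, is at least twice the gap's, 0.2 kcal/mol; these numbers are on the change of level alone, not on how true either level is.

With 0.7 kcal/mol, the move of this pair's gap lies beyond the 0.4 kcal/mol that eight of ten keep; the order of the two holds, with the hydrogen member the lower at B3LYP/def2-SVP as at B3LYP-D3(BJ)/def2-SVP.

How often such an estimate holds was counted on some computed cases of the class; for further cases it may hold less often.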